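A: In `c1coc([C:7](=[O:1])[CH2:2][B:6]2OCCCO2)c1>>c1coc([C:7]([O:1][B:6]2OCCCO2)=[CH2:2])c1` one bond has to be made, B6-O1, and one has to be broken, B6-C2.

B: Boron changes partners, then. What happens to the atoms between the old partner and the new one?

A: O1 and C2 are both bonded to C7, so the chain that boron crosses has three atoms. C2-C7 rises to a double bond, and C7-O1 drops to a single bond.

B: Does anything else change in the drawing?

A: The five-membered ring on the carbonyl carbon stays as drawn, and so does the six-membered ring that holds boron and its two oxygens. The product carries a methylene end on C7, and O1 links C7 to boron.

A: As drawn, from left to right, this step is a 1,3-shift of boron from carbon to oxygen in an alpha-boryl ketone.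

B: Which structures carry the energies?

A: The saddle point and the minima on both sides were optimised at B3LYP-D3(BJ)/def2-SVP, and every other level is a single point on those structures. The setting, unless another is named: electronic energy, B3LYP-D3(BJ)/def2-SVP, the gas phase, with a barrier measured from the reactant at its lowest located minimum.

B: Then three things are open. How high is the saddle point? What shift does each other level bring? Where does the product lie against the reactant?

A: Let us take the shifts, then the barriers.

B: Start with M06-2X/6-311+G(d,p). What does going there do?

A: From B3LYP-D3(BJ)/def2-SVP to M06-2X/6-311+G(d,p)//B3LYP-D3(BJ)/def2-SVP the barrier, counted from the reactant at its lowest located minimum, moves by 0.6 kcal/mol: the two values count as about the same; both barriers are in electronic energy in the gas phase.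

B: And the next basis set, M06-2X/6-31G(d)?

A: From B3LYP-D3(BJ)/def2-SVP to M06-2X/6-31G(d)//B3LYP-D3(BJ)/def2-SVP the barrier, counted from the reactant at its lowest located minimum, falls by 2.0 kcal/mol; both barriers are in electronic energy in the gas phase.

B: Then ωB97M-V/def2-TZVP?

A: From B3LYP-D3(BJ)/def2-SVP to ωB97M-V/def2-TZVP//B3LYP-D3(BJ)/def2-SVP the barrier, counted from the reactant at its lowest located minimum, moves by 0.5 kcal/mol: the two values count as about the same; both barriers are in electronic energy in the gas phase.

B: Now the barriers themselves, from the geometry's own level on.

A: The path from boron on C2 to boron on O1 passes over a barrier of 27.8 kcal/mol at B3LYP-D3(BJ)/def2-SVP in the gas phase, in electronic energy, above the reactant at its lowest located minimum. Next comes a barrier of 28.4 kcal/mol at M06-2X/6-311+G(d,p)//B3LYP-D3(BJ)/def2-SVP in the gas phase, in electronic energy, above the reactant at its lowest located minimum. Then stands a barrier of 25.8 kcal/mol at M06-2X/6-31G(d)//B3LYP-D3(BJ)/def2-SVP in the gas phase, in electronic energy, above the reactant at its lowest located minimum. The order of levels closes with a barrier of 27.3 kcal/mol at ωB97M-V/def2-TZVP//B3LYP-D3(BJ)/def2-SVP in the gas phase, in electronic energy, above the reactant at its lowest located minimum.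

B: And the two ends of the path, in the same order of levels?

A: The step comes out with a reaction energy of -10.0 kcal/mol at B3LYP-D3(BJ)/def2-SVP in the gas phase, in electronic energy, between the reactant and the product, each at its lowest located minimum. Next comes a reaction energy of -10.4 kcal/mol at M06-2X/6-311+G(d,p)//B3LYP-D3(BJ)/def2-SVP in the gas phase, in electronic energy, between the reactant and the product, each at its lowest located minimum. Then stands a reaction energy of -11.7 kcal/mol at M06-2X/6-31G(d)//B3LYP-D3(BJ)/def2-SVP in the gas phase, in electronic energy, between the reactant and the product, each at its lowest located minimum. The order of levels closes with a reaction energy of -8.4 kcal/mol at ωB97M-V/def2-TZVP//B3LYP-D3(BJ)/def2-SVP in the gas phase, in electronic energy, between the reactant and the product, each at its lowest located minimum.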